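`Cc1ccc(/[CH:5]=[S+:8]/[O-:6])cc1.FC(F)(F)[C:2]#[CH:7]>>Cc1ccc([C@@H:5]2[S:8][O:6][C:2](C(F)(F)F)=[CH:7]2)cc1`

`CC(C)/[CH:5]=[S+:8]/[O-:6].FC(F)(F)[C:2]#[CH:7]>>CC(C)[C@H:5]1[S:8][O:6][C:2](C(F)(F)F)=[CH:7]1`

As drawn, from left to right, either reaction is a 1,3-dipolar cycloaddition of a sulfine (a thiocarbonyl oxide) to an alkyne.

The two reactions differ at a single position: the group on C5 is a 4-methylphenyl ring in the 4-methylphenyl member and an isopropyl group in the isopropyl member. In the 4-methylphenyl member, C5 is bonded to a carbon of the benzene ring, and a methyl group stands on the para carbon of that ring. In the isopropyl member, C5 is bonded to the central carbon of the isopropyl group, which carries two methyl groups. The rest of the drawing is common to both. The sulfine is the three-atom unit C5, S8, O6: C5 carries one hydrogen and is double-bonded to S8, S8 bears a formal positive charge, and O6, bonded to S8, bears a formal negative charge. The partner is a terminal alkyne with a trifluoromethyl group on C2 and a hydrogen on C7. Two bonds form, C5-C7 and O6-C2. No bond breaks outright as drawn, but C5-S8 drops to a single bond and C7-C2 goes from a triple to a double bond. The varied group thus sits directly on an atom that gains a bond. Each product is a neutral five-membered ring of C5, S8, O6, C2 and C7, with S8 and O6 adjacent and the trifluoromethyl group on C2. C5 keeps the varied group and its hydrogen, and is drawn as a stereocentre in one configuration.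

Which barrier is the lower is said only for gaps over 1.0 kcal/mol; no structure is optimised anew for either level: the geometries are those of B3LYP-D3(BJ)/def2-SVP; either member's barrier starts from the separated molecules; the barriers are given in electronic energy, in the gas phase.

At B3LYP-D3(BJ)/def2-SVP the calculation gives 8.0 kcal/mol for the 4-methylphenyl member and 9.2 kcal/mol for the isopropyl member; between the two lies a gap of 1.2 kcal/mol, the 4-methylphenyl member being the lower.

At ωB97M-V/def2-TZVP one finds a barrier of 16.8 kcal/mol for the 4-methylphenyl member and of 19.2 kcal/mol for the isopropyl member; the gap is 2.4 kcal/mol, and the lower barrier is the 4-methylphenyl member's.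

The barriers move by +8.8 kcal/mol for the 4-methylphenyl member and by +10.0 kcal/mol for the isopropyl member between B3LYP-D3(BJ)/def2-SVP and ωB97M-V/def2-TZVP; the gap between the two, counted as the isopropyl member's barrier less the 4-methylphenyl member's, changes from +1.2 kcal/mol to +2.4 kcal/mol, by 1.2 kcal/mol.

Across 562 counted pairs of 457 reactions in this class, a single barrier moves by a median of 10.3 kcal/mol, the gap of a pair by a median of 0.5 kcal/mol, signs left aside; eight of ten gaps stay within 1.1 kcal/mol; among the 276 pairs with a called gap at B3LYP-D3(BJ)/def2-SVP the order is the same at ωB97M-V/def2-TZVP for 214, the other way round for none and too close to call for 62; this pair is among those counted.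

Where a further pair of the class comes in, the estimate of the gap at ωB97M-V/def2-TZVP is the gap at B3LYP-D3(BJ)/def2-SVP, to within 1.1 kcal/mol in eight cases of ten; a barrier by itself moves by 10.3 kcal/mol in the median, at least twice as far as a gap (0.5 kcal/mol); the 1.1 kcal/mol comes from the spread of the gaps' moves and says nothing of the error of either level.

This pair's own move of the gap, 1.2 kcal/mol, lies beyond the 1.1 kcal/mol that covers eight cases of ten; the 4-methylphenyl member has the lower barrier at B3LYP-D3(BJ)/def2-SVP and at ωB97M-V/def2-TZVP alike: the order holds.

How often such an estimate holds was counted on some computed cases of the class; for further cases it may hold less often.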